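Look at the step as drawn, and read it from left to right: `O=[C:5]=[CH:7]/[CH:1]=[C:8](/c1ccncc1)[CH:3]=[CH2:4]>>O=[C:5]1[CH2:4][CH:3]=[C:8](c2ccncc2)[CH:1]=[CH:7]1`. What sits at the reacting atoms? Walk along the carbon chain from the oxygen end. C5 carries the oxygen through a double bond and is doubly bonded to C7 as well, so C5 is the central carbon of a ketene and bears no hydrogen. C7 bears one hydrogen and is joined to C1, which also bears one hydrogen. C8 bears no hydrogen: it carries a pyridine ring, attached through the ring carbon across from the ring nitrogen. Which chain atoms have that ring as a close neighbour? C1 and C3, each one bond from C8. C3 bears one hydrogen and is doubly bonded to C4, a methylene end. So the two atoms at the ends of the chain, C5 and C4, carry neither the pyridine ring nor any other carbon substituent.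

As drawn, from left to right, this step is a six-electron ring closure of a dienylketene to a cyclohexa-2,4-dienone.

What has to change to get from the left side to the right? Count the ring of the product: C5, C4, C3, C8, C1 and C7, six carbons, closed by one new bond. C5-C4 forms, and it is the one bond that appears. The other five bonds on the list change in order, and none of them is lost. C5-C7 drops to a single bond, so the ketene unit is gone. C1-C8 drops to a single bond. C3-C4 drops to a single bond. In the same step, C7-C1 rises to a double bond and C8-C3 rises to a double bond. The carbon-oxygen double bond stays as drawn, and C5 is now a ring ketone carbon. What becomes of the hydrogens? Each stays on its carbon, so C4 is now a ring methylene between C5 and C3. And the pyridine ring? It stays on C8, which now stands in the new ring, doubly bonded to C3 and singly bonded to C1.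

Energies are electronic, at B3LYP-D3(BJ)/def2-SVP in the gas phase, counted from the minimum at the reactant end of the path; how far a bond has come means the share made of its change in Wiberg bond order between the path's two ends. 6.8 kcal/mol is the barrier, -27.8 kcal/mol the reaction energy. The saddle point in numbers: C5-C4 2.20 Å (bond order 0.28). 28%: so far the forming bond has come at the saddle point; over 94 steps of the class, computed alike, the median is 28%, and the middle eight tenths run from 25% to 29%: this step lies at that median. Up to a reaction energy of -28.2 kcal/mol, their median, these steps make up the more downhill half, with saddle points at a median of 27%; the other half at 28%: in this class the two halves do not part clearly; this step is of the less downhill half. Three classes, computed alike and ordered by their median reaction energies, each with that median and, behind it, the median of how far the bonds have come at its saddle points: 158 steps of the kind a 1,3-dipolar cycloaddition of an azimine to an alkyne: -51.5 kcal/mol, 30%; this step's own class, 94 steps: -28.2 kcal/mol, 28%; 46 steps of the kind a 1,3-shift of a silyl group from nitrogen to oxygen: +9.2 kcal/mol, 51%.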